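Notes to self on the step `CC(=O)[C:7]#[N+:9][O-:3].CC/[CH:8]=[CH:1]/C=O>>CC[C@@H:8]1[C:7](C(C)=O)=[N:9][O:3][C@H:1]1C=O`. Start with what sits where. In `CC(=O)[C:7]#[N+:9][O-:3]` the carbon C7 carries an acetyl group and is triply bonded to N9, which bears the formal positive charge; O3 at the end bears the negative one. In `CC/[CH:8]=[CH:1]/C=O` the double bond C8-C1 has an ethyl group on C8 and a formyl group on C1, trans to each other as drawn.

Reading across to `CC[C@@H:8]1[C:7](C(C)=O)=[N:9][O:3][C@H:1]1C=O`: C7-C8 forms and O3-C1 forms, so the oxygen end is joined to the carbon that carries the aldehyde, and C7 to the carbon with the ethyl group. C8-C1 drops to a single bond. C7-N9 is drawn triple on the left and double on the right. The ring in the drawn product has five members, with the acetyl group still on C7. At the saddle point the reacting atoms form a ring of five atoms: C7, N9, O3, C1, C8.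

Questions I want answered. How high is the barrier for this step? What does the reaction energy come to? How far does the number depend on the level that is named with it?

Convention for everything below: the level is B3LYP-D3(BJ)/def2-SVP in the gas phase and the energies are given in electronic energy, unless something else is named; a barrier is counted from the separated molecules. The saddle point and the minima on both sides were optimised there, and the other levels are single points on those structures.

At the geometry's own level the calculation gives a barrier in electronic energy above the separated molecules at B3LYP-D3(BJ)/def2-SVP in the gas phase that comes to 4.5 kcal/mol. Alongside it stands a reaction energy of -41.6 kcal/mol in electronic energy between the separate, relaxed molecules of the two sides at B3LYP-D3(BJ)/def2-SVP in the gas phase.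

Next level in line. Here I note a barrier in electronic energy above the separated molecules at PBE0-D3(BJ)/def2-TZVP//B3LYP-D3(BJ)/def2-SVP in the gas phase that comes to 7.9 kcal/mol. As for the shift, set against B3LYP-D3(BJ)/def2-SVP, PBE0-D3(BJ)/def2-TZVP//B3LYP-D3(BJ)/def2-SVP raises the barrier, counted from the separated molecules, by 3.5 kcal/mol, both in electronic energy in the gas phase. For the two sides of the reaction the single points yield a reaction energy of -44.5 kcal/mol in electronic energy between the separate, relaxed molecules of the two sides at PBE0-D3(BJ)/def2-TZVP//B3LYP-D3(BJ)/def2-SVP in the gas phase.

Third level. The computed result is a barrier in electronic energy above the separated molecules at ωB97X-D/6-311+G(d,p)//B3LYP-D3(BJ)/def2-SVP in the gas phase that comes to 10.5 kcal/mol. The reaction energy entry is a reaction energy of -45.8 kcal/mol in electronic energy between the separate, relaxed molecules of the two sides at ωB97X-D/6-311+G(d,p)//B3LYP-D3(BJ)/def2-SVP in the gas phase. For the barrier, set against B3LYP-D3(BJ)/def2-SVP, ωB97X-D/6-311+G(d,p)//B3LYP-D3(BJ)/def2-SVP raises the barrier, counted from the separated molecules, by 6.1 kcal/mol, both in electronic energy in the gas phase.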